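What changes at the labelled atoms in `CO[C:2]1=[CH:6][C@H:1]2[C:4](=O)[O:8][C@@H:10]1[C:9](C)=[C:7]2Br>>CO[c:2]1[cH:6][cH:1][c:7](Br)[c:9](C)[cH:10]1.O=[C:4]=[O:8]`, and how high is the barrier of this step? In the reactant `CO[C:2]1=[CH:6][C@H:1]2[C:4](=O)[O:8][C@@H:10]1[C:9](C)=[C:7]2Br`, the bridgehead C1 bears a hydrogen and is bonded to the carbonyl carbon C4, while the bridgehead C10 bears a hydrogen and is bonded to the ring oxygen O8; next to these atoms, C2 carries the methoxy group, C6 a hydrogen, C7 the bromine and C9 the methyl group. As drawn, from left to right, this step is a retro-Diels-Alder loss of carbon dioxide from the bicyclic adduct of a 2-pyrone and an alkyne. Three bridges join C1 and C10: C6-C2 and C7-C9, each drawn double, and C4-O8, whose carbon also carries the carbonyl oxygen. Two bonds break, C1-C4 and C10-O8. The bridge C4-O8 becomes `O=[C:4]=[O:8]`, in which O8-C4 rises to a double bond. C1-C6, C1-C7, C2-C10 and C10-C9, drawn single in the reactant, gain double-bond character, and C6-C2 and C7-C9 lose double-bond character. New in `CO[c:2]1[cH:6][cH:1][c:7](Br)[c:9](C)[cH:10]1` is the benzene ring, in which C1 and C10 each now bear a hydrogen and two ring neighbours. One level throughout, B3LYP-D3(BJ)/def2-SVP, gas phase, geometries and harmonic frequencies included; in this class one molecule passes through the saddle point; each barrier is taken from the reactant at its lowest located minimum. No vibration is ever at rest; what all of them keep at absolute zero is the zero-point energy, and its change enters the barrier. -2.0 kcal/mol: that is the correction of this step, whose barrier is 17.9 kcal/mol in electronic energy and 15.9 kcal/mol with zero-point energy. Four in five of 356 counted steps of the class show a correction from -1.9 kcal/mol to -1.5 kcal/mol, median -1.7 kcal/mol; this step's correction lies under that range. For a further step of the class: its electronic barrier less 1.7 kcal/mol, margin 0.2 kcal/mol: enough in at least four of five counted steps. Checked on this step itself: 16.2 kcal/mol from the rule, 15.9 kcal/mol from the calculation, a distance of 0.3 kcal/mol, outside the margin.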